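Which bonds have to be made and broken, atom by atom, in `C=[C:4](/[C:3](O)=[C:6](/C)[NH2:8])[CH3:2]>>[H]/[N:8]=[C:6](\C)[C:3](O)=[C:4]=C.[CH4:2]`? In this step, as in every member of its class, a carbon-hydrogen bond forms, a carbon-carbon bond breaks, a hydrogen-nitrogen bond breaks, a carbon-carbon single bond becomes a double bond, a carbon-nitrogen single bond becomes a double bond and a carbon-carbon double bond becomes a single bond; the members are steps that start from one molecule, all from a public data set and recomputed here. Membership goes by the changing bonds and by which of them share an atom, not by what else the molecule bears; the largest member has 9 non-hydrogen atoms.

What is the reactant? It is an open-chain diene. A methylene end is double-bonded to C4, C4 is joined to C3, and C3 is double-bonded to C6. C4 carries the methyl group of C2, and C3 carries a hydroxyl group. C6 carries a second methyl group and the amino group of N8, and H8 is one of the two hydrogens on N8.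

Which atoms part, and which meet? C2-H8 forms between the methyl carbon on C4 and the hydrogen from the amino group. N8-H8 breaks, and C2-C4 breaks in the same step. C2 and H8 leave as methane, the second product.

Which bonds between the heavy atoms of the chain change order? C6-N8 rises to a double bond, C3-C6 drops to a single bond, and C3-C4 rises to a double bond.

What is new in the other product? It has an imine nitrogen, N8, bearing one hydrogen, and an allene, with C4 between two double bonds.

What shape do the reacting atoms take at the saddle point? They form a ring of six atoms.

Barriers from the minimum at the reactant end of the path, in electronic energy, in the gas phase, on geometries optimised at B3LYP-D3(BJ)/def2-SVP. From M06-2X/def2-TZVP to ωB97M-V/def2-TZVP this step's barrier goes from 81.9 kcal/mol to 81.5 kcal/mol: by -0.4 kcal/mol. Its class, 30 steps computed alike, has a median of +0.4 kcal/mol for that change, with eight of ten from -0.7 kcal/mol to +1.2 kcal/mol: this step lies inside that span. A small median move, +0.4 kcal/mol: the allowance is what to mind; for a next step computed alike expect the barrier at ωB97M-V/def2-TZVP within 1.1 kcal/mol of its barrier at M06-2X/def2-TZVP plus the class's median: it held in eight of ten or more of these steps. If nothing is added, this step's barrier at M06-2X/def2-TZVP is 0.4 kcal/mol off the one at ωB97M-V/def2-TZVP; with the median added the sum reads 82.3 kcal/mol and misses by 0.8 kcal/mol: within the allowance; on this step the median added makes the miss larger, not smaller. The 30 steps counted include this step.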